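Read from the drawing, `COC(=O)C[C:1]#[N+:5][S-:9].C/[CH:6]=[CH:3]/C=O>>COC(=O)C[C:1]1=[N:5][S:9][C@@H:3](C=O)[C@@H:6]1C` carries a methylene group on C1, and that methylene group bears a methyl ester; on the other reactant a methyl group stands on C6 and a formyl group on C3. As drawn, from left to right, this step is a 1,3-dipolar cycloaddition of a nitrile sulfide to an alkene. The nitrile sulfide `COC(=O)C[C:1]#[N+:5][S-:9]` has C1 triple-bonded to N5, with a formal positive charge on N5 and a formal negative charge on S9, the terminal atom. Its partner `C/[CH:6]=[CH:3]/C=O` is an unsaturated aldehyde whose carbon-carbon double bond, between C6 and C3, is drawn trans, with one hydrogen on each of these two carbons. The product `COC(=O)C[C:1]1=[N:5][S:9][C@@H:3](C=O)[C@@H:6]1C` is a neutral five-membered ring made up of C1, N5, S9, C3 and C6. Two bonds form: C1-C6 between the two carbon atoms, and S9-C3 between sulfur and carbon. C6-C3 drops to a single bond. C1-N5, triple in the nitrile sulfide, is drawn double in the ring. In the product, C3 bears S9, C6, the formyl group and one hydrogen, and C6 bears C1, C3, the methyl group and one hydrogen; both are drawn as stereocentres. One set of geometries, optimised at B3LYP-D3(BJ)/def2-SVP, serves both levels; the energies are electronic, in the gas phase; by reaction energy is meant the difference between the separate, relaxed molecules of the two sides. From M06-2X/def2-TZVP to ωB97M-V/def2-TZVP this step's reaction energy goes from -45.2 kcal/mol to -51.4 kcal/mol: the reaction energy shifts by -6.2 kcal/mol. Within the class, over 792 counted steps, the shift has its median at -6.0 kcal/mol; -6.6 kcal/mol to -5.3 kcal/mol holds eight of ten; this step is among those counted and lies inside that span. For a further step of this class, the class's rule gives its reaction energy at ωB97M-V/def2-TZVP as the one at M06-2X/def2-TZVP less 6.0 kcal/mol, usually to within 0.7 kcal/mol, that span's farthest reach from its median; the margin is on the shift between the two levels alone, not on how accurate either level is. For this step the rule yields -45.2 kcal/mol less 6.0 kcal/mol, that is -51.2 kcal/mol; at ωB97M-V/def2-TZVP the calculation gives -51.4 kcal/mol; the difference, 0.2 kcal/mol, is inside the margin.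

How often such an estimate holds was counted on some computed cases of the class; for further cases it may hold less often.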